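Note to self, the groups on the reacting atoms, read straight off the drawing: `CC(C)(C)[C:6]#[N+:8][N-:5]C.Cl[C:7]#[CH:9]>>CC(C)(C)[c:6]1[n:8][n:5](C)[cH:9][c:7]1Cl`. In the nitrile imine, C6 carries a tert-butyl group and N5 carries a methyl group. N8 stands between them, bonded to both, with a formal plus charge, and N5 holds the formal minus charge. C6 has a triple bond to N8, and N5 has a single bond to N8. The other molecule, chloroacetylene, is a two-carbon chain with a triple bond: C7 carries the chlorine and C9 carries a hydrogen. As drawn, from left to right, this step is a 1,3-dipolar cycloaddition of a nitrile imine to an alkyne.

Now the bonds. The two ends of the three-atom chain C6, N8, N5 meet the two ends of C7-C9. C6-C7 forms, joining the carbon with the tert-butyl group to the carbon with the chlorine. N5-C9 forms, joining the nitrogen with the methyl group to the carbon with the hydrogen. The pairing of C6 with C9 is not the one drawn here. N8 takes no new bond and ends up carrying no group. C6-N8 is drawn as a triple bond on the left and, in one way of drawing the ring, as a double bond on the right. C7-C9 is triple on the left and double in that drawing on the right. The tert-butyl carbon attached to C6 and the methyl carbon on N5 take no part in the bond changes. Each new bond links an atom of the nitrile imine to an atom of the alkyne, so the two molecules become one ring compound, and every atom of both is still there.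

The new ring is a pyrazole, with five ring atoms and no formal charges. The tert-butyl group and the chlorine now stand on neighbouring ring carbons, C6 and C7.

In this class two molecules meet at the saddle point; level, geometries and harmonic frequencies: B3LYP-D3(BJ)/def2-SVP; ideal gases, 298.15 K, 1 atm each; barriers count from the separated molecules. A Gibbs free energy of activation adds to the electronic barrier the changes in zero-point energy, thermal enthalpy and, times minus the temperature, entropy. This reaction's barrier: 2.6 kcal/mol in electronic energy, 15.5 kcal/mol in free energy; the correction is +12.9 kcal/mol. The entropy term alone comes to +12.7 kcal/mol: at the saddle point two molecules move as one unit, and free motion has turned into vibration. In the 108 reactions counted for this class the median correction is +12.3 kcal/mol, four in five from +11.3 kcal/mol to +13.9 kcal/mol; here it lies inside that range. A margin of 1.6 kcal/mol around the electronic barrier plus 12.3 kcal/mol took in at least four in five of these reactions: keep it for a further reaction. 2.6 kcal/mol plus 12.3 kcal/mol makes 14.9 kcal/mol; computed: 15.5 kcal/mol; the gap, 0.6 kcal/mol, lies inside the margin.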